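`Fc1ccc([N:8]=[N+:3]=[N-:5])cc1.CC(=O)OC[C:1]#[C:2]C>>CC(=O)OC[c:1]1[n:5][n:3][n:8](-c2ccc(F)cc2)[c:2]1C`

`Fc1ccc([N:8]=[N+:3]=[N-:5])cc1.COC(=O)C[C:1]#[C:2]C>>COC(=O)C[c:1]1[n:5][n:3][n:8](-c2ccc(F)cc2)[c:2]1C`

Taken from left to right as drawn, each of the two reactions is a 1,3-dipolar cycloaddition of an azide to an alkyne.

Common to the acetoxymethyl member and the (methoxycarbonyl)methyl member are the azide, whose chain N8, N3, N5 carries a fluorophenyl ring on N8, and the methyl group on C2 of the alkyne. On the left-hand side of each reaction stand two separate molecules: this azide and an alkyne with its triple bond between C2 and C1. On the right-hand side stands one molecule, with a five-membered ring of C1, N5, N3, N8 and C2. Two bonds form, the same in both reactions: N8-C2 and N5-C1. The triple bond between C2 and C1 is gone, and so are the two double bonds of the azide, between N8 and N3 and between N3 and N5; these three atom pairs remain bonded as members of the ring. The formal charges on N3 and N5 are gone as well. The one group that is changed stands directly on C1, an atom of the new bond N5-C1, on both sides of the reaction. In the acetoxymethyl member it is a methylene carbon joined to C1 and to the oxygen of an acetate; in the (methoxycarbonyl)methyl member it is a methylene carbon joined to C1 and to the carbonyl carbon of a methyl ester. The two groups differ from the atom next to the methylene onward, two bonds from C1.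

Gas phase and electronic energy are common to the four reaction energies; at neither level is a structure relaxed again: reactants and products stand as optimised at B3LYP-D3(BJ)/def2-SVP; lower means further towards the negative; at 1.0 kcal/mol or less apart, two reaction energies are too close to call; for both members the reaction energy is taken between the separate, relaxed molecules of the two sides, right-hand side less left-hand side. At M06-2X/def2-TZVP the acetoxymethyl member shows a reaction energy of -70.3 kcal/mol, the (methoxycarbonyl)methyl member one of -69.1 kcal/mol; the acetoxymethyl member's reaction energy is the lower of the two, by 1.2 kcal/mol. The acetoxymethyl member's reaction energy at ωB97M-V/def2-TZVP amounts to -74.6 kcal/mol, the (methoxycarbonyl)methyl member's to -73.6 kcal/mol; neither is named as the lower, since 1.0 kcal/mol is too close to call. The difference, the (methoxycarbonyl)methyl member's reaction energy less the acetoxymethyl member's, is itself a reaction energy: that of a formal exchange, the (methoxycarbonyl)methyl member's reaction run forwards and the acetoxymethyl member's run backwards. On going from M06-2X/def2-TZVP to ωB97M-V/def2-TZVP the reaction energy of the acetoxymethyl member shifts by -4.3 kcal/mol, the one of the (methoxycarbonyl)methyl member by -4.5 kcal/mol; with its sign, the difference is +1.2 kcal/mol before and +1.0 kcal/mol after the change, 0.2 kcal/mol apart. For 697 counted pairs from 504 reactions of the class, a pair's difference changes by a median of 0.2 kcal/mol, against 3.5 kcal/mol for a reaction energy alone, both as sizes; in eight pairs out of ten the change is 0.4 kcal/mol or less; for the 469 pairs that can be ranked at M06-2X/def2-TZVP, the ranking at ωB97M-V/def2-TZVP is the same in 432, reversed in none and too close to call in 37; this pair was itself counted for the class. If a pair is a new one of this class, take the difference at ωB97M-V/def2-TZVP to be its value at M06-2X/def2-TZVP: within 0.4 kcal/mol of that value eight times out of ten; in 432 of the 469 ranked pairs the lower member stays the same; one reaction energy alone shifts by 3.5 kcal/mol in the median, at least double the 0.2 kcal/mol of a difference; what is measured is the change of level, not the error of either level. This pair: a change of 0.2 kcal/mol in the difference, within the 0.4 kcal/mol that covers eight pairs in ten; at M06-2X/def2-TZVP the lower reaction energy belongs to the acetoxymethyl member; at ωB97M-V/def2-TZVP the call is too close.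

How often such an estimate holds was counted on some computed cases of the class; for further cases it may hold less often.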